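Two carbonyl carbons stand side by side in the reaction `C=C(C)[C:5](=O)[C:7](=[O:6])[NH:4]O>>[O+:6]#[C-:7].C=C(C)[C:5](=O)[NH:4]O`: C5 bears an isopropenyl group and a ketone oxygen, and C7 bears O6 and the nitrogen N4, which in turn carries one hydrogen and a hydroxyl group. The steps of its class are taken from two public data sets and computed anew: those in which the same pattern of bonds between the same elements forms, breaks and changes in order.

The reactant `C=C(C)[C:5](=O)[C:7](=[O:6])[NH:4]O` is an open chain with no ring as drawn. The isopropenyl group, whose central carbon carries a methyl group and a terminal methylene, is attached directly to the ketone carbon C5; then comes the amide carbonyl carbon C7, and then N4. A single bond joins C5 to C7, and the amide bond joins C7 to N4. This one reaction step gives two products. Two bonds break: C5-C7 breaks and N4-C7 breaks. C7 then has O6 as its sole partner and leaves as carbon monoxide, `[C-:7]#[O+:6]`, drawn with a triple bond between C7 and O6 in place of the double bond of the reactant, a formal negative charge on C7 and a formal positive charge on O6. One new bond, N4-C5, forms. In the other product, `C=C(C)[C:5](=O)[NH:4]O`, N4 is bound directly to C5, which has become an amide carbonyl carbon and keeps its isopropenyl group, while N4 keeps its hydrogen and its hydroxyl group. At the saddle point N4, C5 and C7 form a three-membered ring, and the bond between C7 and O6 lies outside it.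

On geometries from B3LYP-D3(BJ)/def2-SVP throughout: electronic energies in the gas phase, with barriers from the minimum at the reactant end of the path. At B3LYP/def2-SVP this step's barrier is 71.1 kcal/mol, at B3LYP-D3(BJ)/def2-SVP 70.1 kcal/mol: a move by -1.0 kcal/mol. Among the 58 steps of its class computed alike the median move is -0.6 kcal/mol; between -1.3 kcal/mol and -0.1 kcal/mol lie eight of ten: this step lies inside that span. In eight of ten or more of these steps the class's median, added to the barrier at B3LYP/def2-SVP, gave the barrier at B3LYP-D3(BJ)/def2-SVP to within 0.7 kcal/mol: on a next step of the class computed alike allow for that much. For this step too the sum came within the allowance: 70.5 kcal/mol, 0.4 kcal/mol from its barrier at B3LYP-D3(BJ)/def2-SVP; taken as it is, the barrier at B3LYP/def2-SVP misses that at B3LYP-D3(BJ)/def2-SVP by 1.0 kcal/mol; this step is one of the 58 steps counted.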